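I start with what is drawn. The methoxy member is `CO[C:5]([CH:9]=[CH2:6])=[CH2:1].CC(=O)OC[CH:4]=[O:2]>>CO[C:5]1=[CH:9][CH2:6][O:2][C@@H:4](COC(C)=O)[CH2:1]1`. The bromo member has the diene `[CH2:6]=[CH:9][C:5](=[CH2:1])Br` and the same aldehyde, `CC(=O)OC[CH:4]=[O:2]`. One group differs, and it sits on C5. No new bond reaches C5 itself. C5 is joined to C1, and C1 is a reacting atom. C1-C4 forms between that diene end and the aldehyde carbon, which carries the acetoxymethyl group in both members. C6-O2 forms at the far diene end. So two bonds form, and a ring of six atoms closes. In the drawing, C5-C9 rises to a double bond and C1-C5, C6-C9 and C4-O2 each drop to a single bond.

What should the swap do? The forecaster reasoned that the lone pair on the methoxy oxygen would feed electron density into C1. The forecaster expected this to steady the charge separation at the transition state. The bromine was expected to leave the diene somewhat poor in electrons. The forecaster expected the methoxy member to have the lower barrier, and it guessed how wide the gap would be.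

Here the level is ωB97M-V/def2-TZVP//B3LYP-D3(BJ)/def2-SVP in the gas phase, energies are told in electronic energy and a barrier is measured from the separated molecules, save where something else is named. On the direction, the blind forecast that the methoxy member would have the lower barrier holds: the barrier in electronic energy above the separated molecules at ωB97M-V/def2-TZVP//B3LYP-D3(BJ)/def2-SVP in the gas phase for the bromo member, 24.6 kcal/mol, is higher than that for the methoxy member, 23.0 kcal/mol. The blind forecast of 5.0 kcal/mol for the gap by which the methoxy member would lie below the other, both barriers taken in electronic energy above the separated molecules at ωB97M-V/def2-TZVP//B3LYP-D3(BJ)/def2-SVP in the gas phase, came out 3.4 kcal/mol too large. I write the effect of the swap down: the barrier in electronic energy above the separated molecules at ωB97M-V/def2-TZVP//B3LYP-D3(BJ)/def2-SVP in the gas phase of the methoxy member lies 1.6 kcal/mol below that of the bromo member. I check the pair again: the barrier in electronic energy above the separated molecules at B3LYP-D3(BJ)/def2-SVP in the gas phase for the bromo member, 18.5 kcal/mol, and that for the methoxy member, 17.8 kcal/mol, are about the same.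

Now I look at each transition state. Each is exo, with its reacting atoms in a ring of six. By bond order is meant the Wiberg bond order in the IAO basis, by charge the IAO charge, at B3LYP-D3(BJ)/def2-SVP. The transition state is central in both members.

C1 is bonded to C5, and I begin with C1-C4. C1-C4 at the transition state of the bromo member, 2.08 Å, is longer than that bond at the transition state of the methoxy member, 1.90 Å. I turn to the other new bond, C6-O2. C6-O2 at the transition state of the methoxy member, 2.25 Å, is longer than that bond at the transition state of the bromo member, 2.05 Å. Within the methoxy member, C1-C4 is further along than C6-O2 at the transition state of the methoxy member.

Where does the step end? The calculation has a reaction energy of -28.3 kcal/mol in electronic energy between the separate, relaxed molecules of the two sides at ωB97M-V/def2-TZVP//B3LYP-D3(BJ)/def2-SVP in the gas phase for the methoxy member. Beside it stands a reaction energy of -29.3 kcal/mol in electronic energy between the separate, relaxed molecules of the two sides at ωB97M-V/def2-TZVP//B3LYP-D3(BJ)/def2-SVP in the gas phase for the bromo member.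

Now I go through the reacting atoms. I take the two diene ends. The charge on C1 at the transition state of the methoxy member, -0.34 e, is more negative than that at the transition state of the bromo member, -0.31 e. At the far end, the charge on C6 at the transition state of the bromo member, -0.12 e, is more positive than that at the transition state of the methoxy member, -0.15 e. I move to the aldehyde carbon: the charge on C4 at the transition state of the bromo member, 0.16 e, and that at the transition state of the methoxy member, 0.17 e, are about the same. The aldehyde oxygen remains: the charge on O2 at the transition state of the methoxy member, -0.52 e, is more negative than that at the transition state of the bromo member, -0.44 e.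

Does the charge on O2 go along with the barrier here?

In this pair the lower barrier in electronic energy above the separated molecules at ωB97M-V/def2-TZVP//B3LYP-D3(BJ)/def2-SVP in the gas phase goes with the more negative charge on O2 at the transition state.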